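The isopropyl member: `CC(C)[C@H:4]1[CH:2]=[N:6][CH2:8]1>>CC(C)/[CH:4]=[CH:2]/[N:6]=[CH2:8]`

The (trimethylsilyl)methyl member: `C[Si](C)(C)C[C@H:4]1[CH:2]=[N:6][CH2:8]1>>C[Si](C)(C)C/[CH:4]=[CH:2]/[N:6]=[CH2:8]`

The pair shown is made of two reactions of a single class: from left to right as drawn, a four-electron ring opening of a 1-azetine each time.

Same in both reactions: the left-hand side is a four-membered ring of three carbons and one nitrogen, with one double bond in the ring, and the right-hand side is an open chain with two double bonds. Going round the ring, the atoms run C4, C2, N6, C8. C4-C8 closes the ring, and that bond breaks. C2-N6 drops to a single bond. C4-C2 rises to a double bond, and so does N6-C8. The right-hand side is the chain C4, C2, N6, C8, with C8 as a methylene end.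

The one group changed is the substituent on C4: isopropyl in the isopropyl member, (trimethylsilyl)methyl in the (trimethylsilyl)methyl member. On the left-hand side it sits on ring atom C4, directly on an atom whose bonds change. On the right-hand side it sits on C4 again, at the chain end carrying the new double bond.

The reaction energies compared come from the single level B3LYP-D3(BJ)/def2-SVP, for the gas phase; for both members the reaction energy is taken between the reactant and the product, each at its lowest located minimum, right-hand side less left-hand side; lower means more negative or less positive, and a lower member is named only where the two differ by more than 1.0 kcal/mol; the four numbers rest on the structures optimised at B3LYP-D3(BJ)/def2-SVP, on which the harmonic frequencies are computed at the same level; free energy is meant at 298.15 K, with each molecule as an ideal gas at 1 atm.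

The isopropyl member's reaction energy in electronic energy amounts to -9.3 kcal/mol, the (trimethylsilyl)methyl member's to -11.9 kcal/mol: the (trimethylsilyl)methyl member is lower in reaction energy by 2.6 kcal/mol.

For the reaction energy in free energy the calculation returns -11.4 kcal/mol for the isopropyl member and -14.0 kcal/mol for the (trimethylsilyl)methyl member: the (trimethylsilyl)methyl member is lower in reaction energy by 2.6 kcal/mol.

On paper, the (trimethylsilyl)methyl member's reaction forwards and the isopropyl member's backwards add up to an exchange, whose energy is the (trimethylsilyl)methyl member's reaction energy less the isopropyl member's.

The shifts from electronic energy to free energy are -2.1 kcal/mol (the isopropyl member) and -2.1 kcal/mol (the (trimethylsilyl)methyl member); the difference is -2.6 kcal/mol both times: unchanged to the tenth.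

In this class, where 313 pairs of 264 reactions are counted, the median sizes are 1.5 kcal/mol for the shift of a reaction energy and 0.4 kcal/mol for the change of a difference; in eight pairs out of ten the change stays at 1.0 kcal/mol or less; for the 232 pairs that can be ranked in electronic energy, the ranking in free energy is the same in 198, reversed in none and too close to call in 34; this pair was itself counted.

In the case of one more pair from this class, no correction is applied: the difference in electronic energy is taken over in free energy, and eight times out of ten that misses by 1.0 kcal/mol or less; the lower member stays the lower in 198 of 232 pairs that can be ranked; the 0.4 kcal/mol of a difference compares with 1.5 kcal/mol for a reaction energy on its own: at least double; the counts compare one setting with the other and give no verdict on the harmonic treatment.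

The rule holds exactly here: the difference is the same to the tenth at both settings; the (trimethylsilyl)methyl member stays the lower member, in electronic energy and in free energy.

How often such an estimate holds was counted on some computed cases of the class; for further cases it may hold less often.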